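The isopropyl member: `CC(C)[C:5](=[CH2:7])[CH-:6][N+:1]#[C:4]C>>CC(C)[C:5]1=[CH:6][N:1]=[C:4](C)[CH2:7]1`. The phenoxy member: `C[C:4]#[N+:1][CH-:6][C:5](Oc1ccccc1)=[CH2:7]>>C[C:4]1=[N:1][CH:6]=[C:5](Oc2ccccc2)[CH2:7]1`. The two reactions drawn here belong to one class: read from left to right, each is a 1,5-electrocyclisation of a C-vinyl nitrile ylide.

Same in both: an open chain of five atoms running C7, C5, C6, N1, C4, with a methyl group on C4. C7 is a terminal methylene, double-bonded to C5. C6 carries one hydrogen and the formal negative charge. N1 carries the formal positive charge and is triple-bonded to C4. Each reactant is overall neutral: a nitrile ylide whose C6 bears the vinyl unit made of C5 and C7.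

The two ends of the chain meet: C4-C7 forms, the one new bond, and no bond breaks outright. In the same step C5-C7 drops to a single bond, C6-C5 rises to a double bond and C4-N1 drops to a double bond.

The one group that differs sits on C5. The isopropyl member has an isopropyl group there, attached through its methine carbon; the phenoxy member has a phenoxy group, attached through its oxygen, with the phenyl ring on that oxygen. C5 is no end of the new bond, but it is the direct neighbour of C7, which is one. C5 keeps the same three neighbours throughout.

Each product is a neutral five-membered ring with one nitrogen atom. Round the ring the atoms run N1, C4, C7, C5, C6, and the methyl group and the varied group stay where they were.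

Which barrier is the lower is said only for gaps over 1.0 kcal/mol; both kinds of energy rest on the geometries computed at B3LYP-D3(BJ)/def2-SVP, and the harmonic frequencies are computed there too; for either member a barrier is the height above the reactant at its lowest located minimum; the barriers are given at B3LYP-D3(BJ)/def2-SVP, in the gas phase, all of them; the free energies are for 298.15 K, each molecule taken as an ideal gas at 1 atm. In electronic energy the barrier is 13.9 kcal/mol for the isopropyl member and 13.6 kcal/mol for the phenoxy member; at 0.3 kcal/mol apart the two are too close to call. The isopropyl member's barrier stands at 13.6 kcal/mol and the phenoxy member's at 15.0 kcal/mol in free energy; the isopropyl member's is the lower by 1.4 kcal/mol. The isopropyl member's barrier moves by -0.3 kcal/mol from electronic energy to free energy, the phenoxy member's by +1.4 kcal/mol; the phenoxy member's barrier less the isopropyl member's makes a gap of -0.3 kcal/mol before the change and of +1.4 kcal/mol after, a move of 1.7 kcal/mol. Over 112 counted pairs, made of 98 reactions of this class, the sizes of the moves have these medians: 0.8 kcal/mol for a barrier, 0.4 kcal/mol for a gap; for eight of ten gaps the move is 1.1 kcal/mol or less; of the 57 pairs whose gap is called in electronic energy, the order in free energy is the same in 43, the reverse in 1 and too close to call in 13; this pair is one of those counted. With a further pair of the class in view, the gap in electronic energy carries over to free energy as it is, within 1.1 kcal/mol in eight cases of ten; a single barrier is another matter: its median move, 0.8 kcal/mol, is at least twice the gap's, 0.4 kcal/mol; what is counted is what the change of the kind of energy does to a pair's gap, not the error of the harmonic treatment. Here the gap moves by 1.7 kcal/mol, which is beyond the allowance of 1.1 kcal/mol; and an order that cannot be called in electronic energy is called in free energy: the lower barrier is the isopropyl member's.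

How often such an estimate holds was counted on some computed cases of the class; for further cases it may hold less often.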